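`C/[N:3]=[C:5](\C)[O:8][c:6]1ccccc1C(F)(F)F`

Straight off the drawing: N3 carries a methyl group, C5 carries another, O8 links C5 to the ring carbon C6, and the ring position next to C6 holds a trifluoromethyl group. The reaction as drawn is `C/[N:3]=[C:5](\C)[O:8][c:6]1ccccc1C(F)(F)F>>C[N:3]([C:5](C)=[O:8])[c:6]1ccccc1C(F)(F)F`. As drawn, from left to right, this step is a Chapman rearrangement.

Left side of the arrow, one molecule. N3 has two neighbours, its methyl group and C5, and the double bond from N3 to C5 is the only multiple bond outside the benzene ring. C5 is bonded to three atoms: N3 through that double bond, the carbon of a methyl group, and O8 through a single bond. O8 has two single bonds, one to C5 and one to C6, and links the open-chain part to the ring. C6 is one of six ring carbons. One of its two ring neighbours bears the trifluoromethyl group and the other a hydrogen; the remaining three ring carbons each bear a hydrogen too. N3 bears no hydrogen, and neither side of the arrow has a formal charge. Both sides hold the same atoms, so this is an isomerisation of a single molecule with no partner.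

Four bonds change, all among N3, C5, O8 and C6. Along the chain, the reactant runs C6, O8, C5, N3. C6-N3 forms and joins the two ends of that chain. C6-O8 breaks. O8-C5 rises to a double bond, and C5-N3 drops to a single bond. C6 thus trades O8 for N3 as its partner outside the ring, while C5 keeps both of these atoms as neighbours. None of the bonds to the two methyl groups or within the trifluoromethyl group changes.

The product is a tertiary amide: C5 is now a carbonyl carbon with its double bond to O8, N3 has three single bonds, to its methyl group, to C5 and to C6, and O8 is bonded to C5 alone.

Both barriers count from the reactant at its lowest located minimum, at B3LYP-D3(BJ)/def2-SVP, with geometries and harmonic frequencies of that level, as an ideal gas at 298.15 K and 1 atm; in this class one molecule passes through the saddle point. A Gibbs free energy of activation adds to the electronic barrier the changes in zero-point energy, thermal enthalpy and, times minus the temperature, entropy. The barrier goes from 36.7 kcal/mol in electronic energy to 36.1 kcal/mol in free energy: by -0.6 kcal/mol. 127 reactions counted for the class: a median correction of -1.0 kcal/mol, four in five between -1.7 kcal/mol and -0.5 kcal/mol; here it lies inside that range. Among these reactions a correction of -1.0 kcal/mol brought the electronic barrier to the one in free energy, within a margin of 0.7 kcal/mol, in at least four cases in five. 36.7 kcal/mol less 1.0 kcal/mol leaves 35.7 kcal/mol; computed: 36.1 kcal/mol; the gap, 0.4 kcal/mol, lies inside the margin.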